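To which end of the triple bond in `C#CCC` does each reacting end of `C=[N+](C)[N-]C(C)=O` attach, and how do the two possible paths compare?

Start with the drawn structures. In `CC(=O)[N-:9][N+:5](C)=[CH2:3]` the methylene carbon C3 is double-bonded to N5, which carries a methyl group and the formal positive charge. N5 is also bonded to N9, which carries the formal negative charge and an acetyl group. The two ends that react are C3 and N9, with N5 between them. In `CC[C:6]#[CH:4]` the triple bond joins C4, which carries a hydrogen, to C6, which carries the ethyl group.

Either end of the triple bond can meet either reacting end of the partner, and this gives the fork. On the substituted carbon at carbon path, `CC(=O)[N-:9][N+:5](C)=[CH2:3].CC[C:6]#[CH:4]>>CC[C:6]1=[CH:4][N:9](C(C)=O)[N:5](C)[CH2:3]1`, C3-C6 forms and N9-C4 forms. The ethyl-bearing carbon bonds to the methylene carbon, and the acetyl-bearing nitrogen bonds to the carbon with the hydrogen, giving `CCC1=CN(C(C)=O)N(C)C1`. On the substituted carbon at nitrogen path, `CC(=O)[N-:9][N+:5](C)=[CH2:3].CC[C:6]#[CH:4]>>CC[C:6]1=[CH:4][CH2:3][N:5](C)[N:9]1C(C)=O`, the partners swap: C3-C4 forms and N9-C6 forms. The ethyl-bearing carbon now bonds to the acetyl-bearing nitrogen, giving `CC[C:6]1=[CH:4][CH2:3][N:5](C)[N:9]1C(C)=O`. On both paths C3-N5 drops to a single bond, and the triple bond between C4 and C6 is drawn as a double bond in the product. Each product is a five-membered ring with two neighbouring nitrogens and one carbon-carbon double bond. The methyl and acetyl groups keep their places on the two nitrogens in both.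

The drawings leave three questions open. How far have the new bonds come at each transition state? How high is each barrier? How far apart do the two barriers lie?

Take the substituted carbon at carbon path. The saddle point has C3-C6 at 2.27 Å and N9-C4 at 2.29 Å at the transition state of the substituted carbon at carbon path. How far has each of these bonds changed? The bond orders are of Wiberg's kind, in the IAO basis, at B3LYP-D3(BJ)/def2-SVP. On this measure, C3-C6 has made 28% of its change in bond order at the transition state of the substituted carbon at carbon path, and N9-C4 has made 21% of its change in bond order.

Now the substituted carbon at nitrogen path, where the same reacting ends meet the opposite ends of the triple bond. The saddle point has C3-C4 at 2.17 Å and N9-C6 at 2.44 Å at the transition state of the substituted carbon at nitrogen path. Here C3-C4 has made 33% of its change in bond order, and N9-C6 has made 19% of its change in bond order.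

The next question is the height of the two barriers. Unless something else is named, an energy here is an electronic energy at ωB97M-V/def2-TZVP on geometries from B3LYP-D3(BJ)/def2-SVP in the gas phase, and a barrier is counted from the separated molecules. The calculation sets the two paths side by side: the barrier in electronic energy above the separated molecules at ωB97M-V/def2-TZVP//B3LYP-D3(BJ)/def2-SVP in the gas phase on the substituted carbon at carbon path, 14.2 kcal/mol, and that on the substituted carbon at nitrogen path, 13.3 kcal/mol, are about the same. What is the gap between them? The barrier in electronic energy above the separated molecules at ωB97M-V/def2-TZVP//B3LYP-D3(BJ)/def2-SVP in the gas phase of the substituted carbon at nitrogen path and that of the substituted carbon at carbon path lie 0.9 kcal/mol apart, which counts as about the same. As for a verdict, the substituted carbon at nitrogen path and the substituted carbon at carbon path lie too close to name a winner.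

Where do the two saddle points stand along their paths? The transition state is early in both paths. The two ring products remain to be compared, and in the calculation the reaction energy in electronic energy between the separate, relaxed molecules of the two sides at ωB97M-V/def2-TZVP//B3LYP-D3(BJ)/def2-SVP in the gas phase on the substituted carbon at carbon path, -62.5 kcal/mol, and that on the substituted carbon at nitrogen path, -63.2 kcal/mol, are about the same.

A second pair of barriers completes the answer. The calculation also gives a barrier of 9.1 kcal/mol in electronic energy above the separated molecules at B3LYP-D3(BJ)/def2-SVP in the gas phase on the substituted carbon at carbon path. Beside it stands a barrier of 8.1 kcal/mol in electronic energy above the separated molecules at B3LYP-D3(BJ)/def2-SVP in the gas phase on the substituted carbon at nitrogen path.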